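Let us start at the board with the reacting atoms and what sits on them. We draw the nitrone `[CH2:7]=[N+:1]([O-:2])CC(=O)OC` and the alkyne `[CH:5]#[C:4]CC(F)F`. In the nitrone, N1 carries a formal positive charge, O2 carries a formal negative charge, and C7 is a methylene end joined to N1 by a double bond. In the alkyne, C5 is the terminal carbon with its one hydrogen, and C4 bears a two-carbon chain. Two fluorine atoms sit on the outer carbon of that chain.

Now we join the two: `COC(=O)C[N+:1](=[CH2:7])[O-:2].FC(F)C[C:4]#[CH:5]>>COC(=O)C[N:1]1[CH2:7][C:4](CC(F)F)=[CH:5][O:2]1`. Two bonds form, C7-C4 and O2-C5, and the product ring has five members: N1, C7, C4, C5 and O2. C7-N1 drops to a single bond, and in the drawn product C4 and C5 are joined by a double bond. All four members form the same two bonds, and all four use the same alkyne.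

What varies is the group on N1. That nitrogen forms no new bond as drawn, but it is bonded to both C7 and O2. Our four nitrones are `[CH2:7]=[N+:1]([O-:2])CC(=O)OC`, `[CH2:7]=[N+:1]([O-:2])c1ccccc1`, `[CH2:7]=[N+:1]([O-:2])C1CC1` and `[CH2:7]=[N+:1]([O-:2])CC`: the (methoxycarbonyl)methyl, phenyl, cyclopropyl and ethyl members, in that order. We can sort them by the atom on N1. The (methoxycarbonyl)methyl and ethyl members put a methylene carbon there, and that carbon carries an ester group in one and a methyl group in the other. The phenyl and cyclopropyl members put a ring carbon there, from a six-membered ring in one and a three-membered ring in the other.

What would one guess from these drawings alone? The forecaster reasoned that the chain on the alkyne would withdraw electrons, and it reasoned that the filled orbital of the nitrone would donate into the empty orbital of the alkyne. It thought that density fed into the nitrone should ease the addition, and it thought that conjugation with the nitrone should hinder it. The forecaster expected that the cyclopropyl group would donate strongly and give the lowest barrier. The ethyl group should come next as a slightly weaker donor. The forecaster expected that the ester would drain density from the dipole and put its member above those two. The forecaster expected that the phenyl member would have the highest barrier, because its conjugation should be partly lost as the nitrogen pyramidalizes.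

Before we put energies on the board, one convention: unless something else is named, an energy here is an electronic energy at ωB97M-V/def2-TZVP on geometries from B3LYP-D3(BJ)/def2-SVP in the gas phase and a barrier is counted from the separated molecules. Turning to the calculation and its four barriers: the blind forecast that the barriers would rise in the order the cyclopropyl member, the ethyl member, the (methoxycarbonyl)methyl member and the phenyl member does not hold: in rising order of the barrier in electronic energy above the separated molecules at ωB97M-V/def2-TZVP//B3LYP-D3(BJ)/def2-SVP in the gas phase: the phenyl member, 10.3 kcal/mol, and the (methoxycarbonyl)methyl member, 10.9 kcal/mol, about the same; the ethyl member, 12.6 kcal/mol; the cyclopropyl member, 13.8 kcal/mol. That leaves us with a range of 3.5 kcal/mol between the lowest and the highest value of the barrier in electronic energy above the separated molecules at ωB97M-V/def2-TZVP//B3LYP-D3(BJ)/def2-SVP in the gas phase in the series.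

Now the reaction energies. Across the four rings, in rising order of the reaction energy in electronic energy between the separate, relaxed molecules of the two sides at ωB97M-V/def2-TZVP//B3LYP-D3(BJ)/def2-SVP in the gas phase: the (methoxycarbonyl)methyl member, -54.7 kcal/mol; the phenyl member, -53.4 kcal/mol; the cyclopropyl member, -51.2 kcal/mol, and the ethyl member, -50.7 kcal/mol, about the same. Does the reaction energy go along with the barrier here?

Among the four members, in every pair that differs in both, the lower barrier in electronic energy above the separated molecules at ωB97M-V/def2-TZVP//B3LYP-D3(BJ)/def2-SVP in the gas phase goes with the lower reaction energy between the separate, relaxed molecules of the two sides; in one further pair the barrier differs though the reaction energy does not.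

Next we go to the saddle point. For talk of how far a bond has come, we fix one convention: the bond orders are of Wiberg's kind, in the IAO basis and the charges are IAO charges, at B3LYP-D3(BJ)/def2-SVP. In the calculation, the transition state is early in all four members. We take the oxygen end of the new ring: in rising order of the length of O2-C5 at the transition state: the (methoxycarbonyl)methyl member, 2.11 Å, and the cyclopropyl member, 2.11 Å, and the ethyl member, 2.11 Å, about the same; the phenyl member, 2.15 Å. How do the two new bonds compare in the ethyl member and the (methoxycarbonyl)methyl member? At the transition state of the ethyl member, C7-C4 and O2-C5 are about equally far along, and C7-C4 and O2-C5 are about equally far along at the transition state of the (methoxycarbonyl)methyl member.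

Now the carbon end. The optimised structures have C7-C4 measuring 2.23 Å at the transition state of the (methoxycarbonyl)methyl member and C7-C4 measuring 2.20 Å at the transition state of the phenyl member. The remaining two members show C7-C4 measuring 2.14 Å at the transition state of the cyclopropyl member and C7-C4 measuring 2.18 Å at the transition state of the ethyl member. Does the C7-C4 distance at the transition state go along with the barrier here?

Among the four members, in every pair that differs in both, the lower barrier in electronic energy above the separated molecules at ωB97M-V/def2-TZVP//B3LYP-D3(BJ)/def2-SVP in the gas phase goes with the longer C7-C4 distance at the transition state; in one further pair the barrier differs though that distance does not.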